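Let me read the drawing before anything else. `O=Cc1cccc([C:4]#[N+:6][S-:9])c1.[CH:5]#[CH:1]>>O=Cc1cccc(-[c:4]2[n:6][s:9][cH:1][cH:5]2)c1`. C4 carries a benzene ring, and that ring holds an aldehyde group in the meta position. N6 stands between C4 and S9. N6 has a formal plus charge, and S9, at the end of the chain, has a formal minus charge. C5 and C1 each carry one hydrogen and nothing else. Two bonds form: C4-C5 and S9-C1. The product has a five-membered ring, with the benzene ring still attached and the aldehyde group still in place.

As drawn, from left to right, this step is a 1,3-dipolar cycloaddition of a nitrile sulfide to an alkyne.

Now the setting. The saddle point and the minima on both sides were optimised at B3LYP-D3(BJ)/def2-SVP in gas phase. Every other level here is a single point on those geometries. I keep that in mind and ask two things. How high is the barrier at each level? And what does moving away from the geometry's own level do to it? I need a convention first. Energies are given in electronic energy at B3LYP-D3(BJ)/def2-SVP in the gas phase, unless something else is named, and a barrier is counted from the separated molecules.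

I take the shifts one at a time. Two levels share a name and differ in basis set, and I start with those.

Going from B3LYP-D3(BJ)/def2-SVP to M06-2X/6-311+G(d,p)//B3LYP-D3(BJ)/def2-SVP, in electronic energy in the gas phase, raises the barrier, counted from the separated molecules, by 4.7 kcal/mol. Next comes its partner with the other basis set: going from B3LYP-D3(BJ)/def2-SVP to M06-2X/def2-TZVP//B3LYP-D3(BJ)/def2-SVP, in electronic energy in the gas phase, raises the barrier, counted from the separated molecules, by 5.2 kcal/mol. Now I turn to a different name. Going from B3LYP-D3(BJ)/def2-SVP to PBE0-D3(BJ)/def2-TZVP//B3LYP-D3(BJ)/def2-SVP, in electronic energy in the gas phase, moves the barrier, counted from the separated molecules, by 0.7 kcal/mol, which counts as about the same. Two levels remain, and they differ in both name and basis set. Going from B3LYP-D3(BJ)/def2-SVP to ωB97M-V/def2-TZVP//B3LYP-D3(BJ)/def2-SVP, in electronic energy in the gas phase, raises the barrier, counted from the separated molecules, by 3.7 kcal/mol. For the last one, going from B3LYP-D3(BJ)/def2-SVP to ωB97X-D/6-311+G(d,p)//B3LYP-D3(BJ)/def2-SVP, in electronic energy in the gas phase, raises the barrier, counted from the separated molecules, by 5.1 kcal/mol.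

That settles the shifts. What are the barriers themselves? I write them down in the same order, starting from the geometry's own level. Keeping the structures of the saddle point and of the minima on both sides as B3LYP-D3(BJ)/def2-SVP gave them, the barrier in electronic energy above the separated molecules in the gas phase is 6.2 kcal/mol at B3LYP-D3(BJ)/def2-SVP, 10.9 kcal/mol at M06-2X/6-311+G(d,p), 11.4 kcal/mol at M06-2X/def2-TZVP, 6.8 kcal/mol at PBE0-D3(BJ)/def2-TZVP, 9.9 kcal/mol at ωB97M-V/def2-TZVP and 11.2 kcal/mol at ωB97X-D/6-311+G(d,p).

One question is left. How much energy separates the two ends of the step at each level? I stay with the same order. I begin with a reaction energy of -84.3 kcal/mol in electronic energy between the separate, relaxed molecules of the two sides at B3LYP-D3(BJ)/def2-SVP in the gas phase. The first single point brings a reaction energy of -82.4 kcal/mol in electronic energy between the separate, relaxed molecules of the two sides at M06-2X/6-311+G(d,p)//B3LYP-D3(BJ)/def2-SVP in the gas phase. Its partner brings a reaction energy of -84.2 kcal/mol in electronic energy between the separate, relaxed molecules of the two sides at M06-2X/def2-TZVP//B3LYP-D3(BJ)/def2-SVP in the gas phase. The next entry is a reaction energy of -94.4 kcal/mol in electronic energy between the separate, relaxed molecules of the two sides at PBE0-D3(BJ)/def2-TZVP//B3LYP-D3(BJ)/def2-SVP in the gas phase. Then I note a reaction energy of -90.3 kcal/mol in electronic energy between the separate, relaxed molecules of the two sides at ωB97M-V/def2-TZVP//B3LYP-D3(BJ)/def2-SVP in the gas phase. I close the list with a reaction energy of -86.0 kcal/mol in electronic energy between the separate, relaxed molecules of the two sides at ωB97X-D/6-311+G(d,p)//B3LYP-D3(BJ)/def2-SVP in the gas phase.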